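The forecaster could see the structures, the bonds that change, the level and the medium, and no number of the calculation. The step is drawn as `CC(C)O[C:4](=[CH2:5])[CH2:8][S@@:6](C)=[O:9]>>CC(C)O[C:4]([CH2:5][O:9][S:6]C)=[CH2:8]`. The step drawn here, read from left to right, is a [2,3]-sigmatropic rearrangement of an allylic sulfoxide or selenoxide (the Mislow-Evans type). In the reactant, C8 links S6 to C4, C4 carries the isopropoxy group and a double bond to C5, and S6 carries a methyl group and a double bond to O9. Reading across the arrow, C5-O9 forms and C8-S6 breaks. C4-C8 rises to a double bond, C5-C4 drops to a single bond, and S6-O9 drops to a single bond. The isopropoxy group stays on C4 and the methyl group stays on S6. The product therefore has a methylene end at C8 and a chain C5-O9-S6 that ends in the methyl group. Neither molecule contains a ring as drawn. At the transition state the reacting atoms C5, C4, C8, S6 and O9 form a ring of five atoms.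

The forecaster reasoned that the isopropoxy oxygen on C4 would enrich C5 in electrons and, mistakenly, that this would make it eager to accept O9, though an electron-rich carbon is a poorer acceptor for such a nucleophile. It reasoned, also mistakenly, that the same isopropoxy oxygen should ease positive character developing at C4 as C8-S6 loosened; any such charge would fall on C8 and C5, the ends of the allyl unit, and not on its middle carbon. The forecaster expected these two supposed effects to lower the barrier somewhat. The forecaster argued that breaking the carbon-sulfur bond would still cost energy, and that reorganising the pi system in a small ring would add to that cost. The forecaster then guessed a single figure for the barrier. The forecaster reasoned that the breaking bond was long and soft, and that the forming bond was short and stiff. Both bonds should then be partly developed at the transition state, and the geometry should look balanced. The forecaster concluded that the transition state would be central. It guessed one length for C5-O9 and one for C8-S6 at that point.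

How high is the climb from the reactant? The level is ωB97M-V/def2-TZVP//B3LYP-D3(BJ)/def2-SVP in the gas phase and the energies are given in electronic energy, unless something else is named; a barrier is counted from the minimum at the reactant end of the path. In the calculation, keeping the structures of the saddle point and of the minima on both sides as B3LYP-D3(BJ)/def2-SVP gave them, the barrier in electronic energy above the minimum at the reactant end of the path in the gas phase is 16.6 kcal/mol at B3LYP-D3(BJ)/def2-SVP, 24.5 kcal/mol at B3LYP-D3(BJ)/def2-TZVP, 25.1 kcal/mol at M06-2X/6-31G(d), 20.8 kcal/mol at PBE0-D3(BJ)/def2-SVP and 32.2 kcal/mol at ωB97M-V/def2-TZVP. The blind forecast of 22.0 kcal/mol for the barrier in electronic energy above the minimum at the reactant end of the path at ωB97M-V/def2-TZVP//B3LYP-D3(BJ)/def2-SVP in the gas phase lies 10.2 kcal/mol under the calculated value. The two ends of the path are separated by a reaction energy of 4.2 kcal/mol in electronic energy between the minima at the two ends of the path at ωB97M-V/def2-TZVP//B3LYP-D3(BJ)/def2-SVP in the gas phase.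

The next question concerns the geometry of the saddle point, beginning with the new carbon-oxygen bond. The optimised structure has C5-O9 at 2.07 Å at the transition state. The forecast of 2.10 Å for C5-O9 is 0.03 Å longer than the calculated value and counts as a hit. This bond finishes with C5-O9 at 1.43 Å at the product end of the path. The carbon-sulfur bond begins with C8-S6 at 1.88 Å at the reactant end of the path and reaches C8-S6 at 2.58 Å at the transition state. The forecast of 2.35 Å for C8-S6 is 0.23 Å shorter than the calculated value.

Lengths alone leave the electronic picture open, and the bonding needs a measure of its own. Charges are IAO charges and bond orders are Wiberg bond orders in the IAO basis, at B3LYP-D3(BJ)/def2-SVP. The two bonds that form and break stand at a C5-O9 bond order of 0.36 at the transition state and a C8-S6 bond order of 0.29. The three remaining bonds of the ring stand at a C4-C8 bond order of 1.44, a C5-C4 bond order of 1.38 and an S6-O9 bond order of 1.15. On the sulfur atom the computed values are a charge of 1.04 e on S6 at the reactant end of the path and a charge of 0.63 e on S6 at the transition state. The oxygen atom goes with a charge of -0.87 e on O9 at the reactant end of the path and a charge of -0.68 e on O9 at the transition state.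

What remains is the progress of the two main bonds. C5-O9 has made 38% of its change in bond order, and C8-S6 has made 65% of its change in bond order. C8-S6 is further along than C5-O9 at the transition state. Along the path C8-S6 changes before C5-O9, and along the path the bonds change in one stage. The two forming and breaking bonds have made 51% of their change in bond order on average at the transition state, with a synchronicity of 0.73 at the transition state. As for the character of the saddle point, the blind forecast that the transition state would be central holds: this is a central transition state.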